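In `c1cncc([C:2]([CH:5]=[C:3]=[O:9])=[O:4])c1.C1C[C:10](=[O:6])C1>>c1cncc([C:2]2=[CH:5][C:3](=[O:9])[O:6][C:10]3(CCC3)[O:4]2)c1`, C2 carries a pyridine ring and the carbonyl oxygen O4, and its neighbour C5 is a CH carbon doubly bonded to C3, which bears O9. In the other molecule, a ketone, C10 carries O6. That ketone has a four-membered ring.

Two bonds form, O4-C10 and C3-O6. C2-C5 rises to a double bond, while O4-C2, C5-C3 and C10-O6 each drop to a single bond. The product holds a new six-membered ring and keeps the four-membered ring as its spiro partner. The step drawn here, read from left to right, is a [4+2] cycloaddition of an alpha-oxoketene with a carbonyl compound to a 1,3-dioxin-4-one.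

How high is the barrier, and where does the energy of the product lie? The forecaster reasoned that the ketone oxygen O6 would attack the electrophilic ketene carbon C3, and that O4-C10 would close next. The pyridyl group on C2 was thought to make C3 more electrophilic. The forecaster reasoned that turning C10 from trigonal to tetrahedral should help this ketone at the transition state and in the product. It also judged that ketones should be weaker partners than aldehydes. For the reaction energy, the forecaster reasoned that two sigma bonds would replace two pi bonds. It expected the ketene to end as a stable ester-type carbonyl, and it expected the reaction to run downhill.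

Now the barrier itself. The level is ωB97M-V/def2-TZVP//B3LYP-D3(BJ)/def2-SVP in the gas phase and the energies are given in electronic energy, unless something else is named; a barrier is counted from the separated molecules. The calculation arrives at a 2.6 kcal/mol barrier in electronic energy above the separated molecules at ωB97M-V/def2-TZVP//B3LYP-D3(BJ)/def2-SVP in the gas phase. The blind forecast of 16.0 kcal/mol for the barrier in electronic energy above the separated molecules at ωB97M-V/def2-TZVP//B3LYP-D3(BJ)/def2-SVP in the gas phase came out 13.4 kcal/mol too high.

What happens to this barrier as the kind of energy changes? Next comes a 4.7 kcal/mol barrier in electronic energy with zero-point energy above the separated molecules at ωB97M-V/def2-TZVP//B3LYP-D3(BJ)/def2-SVP in the gas phase. The following rung is a 3.8 kcal/mol barrier in enthalpy above the separated molecules at ωB97M-V/def2-TZVP//B3LYP-D3(BJ)/def2-SVP in the gas phase.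

The free energy of activation is the enthalpy of activation minus the temperature times the entropy of activation. Here the saddle point stands at an 18.7 kcal/mol barrier in free energy (harmonic, 1 atm) above the separated molecules at ωB97M-V/def2-TZVP//B3LYP-D3(BJ)/def2-SVP in the gas phase. The treatment of the low modes brings an 18.5 kcal/mol barrier in free energy (low modes after Grimme, 1 atm) above the separated molecules at ωB97M-V/def2-TZVP//B3LYP-D3(BJ)/def2-SVP in the gas phase. A change of standard state gives a 16.8 kcal/mol barrier in free energy (harmonic, 1 M) above the separated molecules at ωB97M-V/def2-TZVP//B3LYP-D3(BJ)/def2-SVP in the gas phase. Both changes in place give a 16.6 kcal/mol barrier in free energy (low modes after Grimme, 1 M) above the separated molecules at ωB97M-V/def2-TZVP//B3LYP-D3(BJ)/def2-SVP in the gas phase.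

Where does the step lead? The step has a reaction energy in electronic energy between the minima at the two ends of the path at ωB97M-V/def2-TZVP//B3LYP-D3(BJ)/def2-SVP in the gas phase that comes to -21.9 kcal/mol. It also shows a reaction energy in electronic energy between the minima at the two ends of the path at B3LYP-D3(BJ)/def2-SVP in the gas phase that comes to -21.2 kcal/mol. Then comes a reaction energy in electronic energy between the separate, relaxed molecules of the two sides at ωB97M-V/def2-TZVP//B3LYP-D3(BJ)/def2-SVP in the gas phase that comes to -28.9 kcal/mol. The blind forecast of -27.0 kcal/mol for the reaction energy in electronic energy between the separate, relaxed molecules of the two sides at ωB97M-V/def2-TZVP//B3LYP-D3(BJ)/def2-SVP in the gas phase came out 1.9 kcal/mol too high, which counts as a hit.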